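What is the barrier of the step `C1CC1[C:8]#[N+:3][O-:6].O=C/[CH:2]=[CH:7]/Cl>>O=C[C@@H:2]1[C:8](C2CC2)=[N:3][O:6][C@H:7]1Cl`, and what margin belongs to a further reaction of its class?

The ring of atoms in which the bonds change has five members at the saddle point: C8, N3, O6, C7 and C2. The step drawn here, read from left to right, is a 1,3-dipolar cycloaddition of a nitrile oxide to an alkene.

The nitrile oxide is `[O-:6][N+:3]#[C:8]C1CC1`. Its reacting chain runs C8, N3, O6. A triple bond joins C8 to N3, and a single bond joins N3 to O6; N3 carries a positive formal charge and O6 a negative one. Beyond the chain, C8 bears a cyclopropyl group, a ring of three carbons, and no hydrogen. The alkene is `O=C/[CH:2]=[CH:7]/Cl`. Its double bond joins C2 and C7. C2 bears a formyl group and one hydrogen, and C7 bears a chlorine atom and one hydrogen. The formyl group and the chlorine stand trans across C2-C7 as drawn.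

Two bonds form. C8-C2 joins the carbon end of the nitrile oxide to the carbon with the formyl group, and O6-C7 joins its oxygen end to the carbon with the chlorine. C8-N3 drops to a double bond, and C2-C7 drops to a single bond.

The product `O=C[C@@H:2]1[C:8](C2CC2)=[N:3][O:6][C@H:7]1Cl` holds one new ring, closed by C8-C2 and O6-C7. In it C8 bears the cyclopropyl group and C2 the formyl group and a hydrogen, while C7 bears O6, the chlorine and a hydrogen. The formal charges are gone, and C2 and C7 are stereocentres as drawn.

In this class two molecules meet at the saddle point; level, geometries and harmonic frequencies: B3LYP-D3(BJ)/def2-SVP, gas phase; both barriers count from the separated molecules. Added here is the change in zero-point energy, the energy that a molecule's vibrations keep even at absolute zero. A correction of +0.9 kcal/mol leads from 6.2 kcal/mol in electronic energy to 7.1 kcal/mol with zero-point energy. Over 1,460 counted reactions of the class: a median of +0.8 kcal/mol, +0.2 kcal/mol to +1.2 kcal/mol for four in five. Among these reactions a correction of +0.8 kcal/mol brought the electronic barrier to the one with zero-point energy, within a margin of 0.6 kcal/mol, in at least four cases in five. Here: 7.0 kcal/mol by the sum, 7.1 kcal/mol by the calculation: 0.1 kcal/mol apart, inside the margin.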